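Start with what sits on the reacting atoms in `[Cl:1][C:2][Cl:7].CC[C:4]#[C:6]C(F)(F)F>>CC[C:4]1=[C:6](C(F)(F)F)[C:2]1([Cl:1])[Cl:7]`: C2 carries two chlorines, C4 an ethyl group and C6 a trifluoromethyl group. C2-C4 and C2-C6 are the new bonds in the drawing. C4-C6 is drawn triple on the left and double on the right. The product has a three-membered ring.

The step drawn here, read from left to right, is an addition of a singlet carbene to an alkyne (a cyclopropene forms).

What would a chemist make of this with only the drawing to go on? The forecaster pictured both new bonds forming in one transition state, with the empty orbital of the carbene attacking the pi system. It expected the ethyl group to help that attack weakly. It expected the trifluoromethyl group to make the triple bond a poor partner for an electrophilic carbene. The forecaster argued that an alkyne would be a harder target than an alkene. The forecaster reasoned that lone-pair donation from the two chlorines would calm the carbene and raise the barrier. It expected a real climb from the complex, above the near-barrierless additions to electron-rich alkenes. For the overall energy, the forecaster reasoned that swapping one pi bond and a divalent carbon for two sigma bonds should release a great deal. It expected the cost of the small unsaturated ring and the stabilisation lost by the carbene to take back a large share.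

Now for the energies. Unless something else is named, barriers are counted from the complex of the two partners and given in electronic energy, in the gas phase, at ωB97M-V/def2-TZVP//B3LYP-D3(BJ)/def2-SVP.

For the climb to the saddle point, the calculation gives an 8.3 kcal/mol barrier in electronic energy above the complex of the two partners at ωB97M-V/def2-TZVP//B3LYP-D3(BJ)/def2-SVP in the gas phase. The blind forecast of 10.0 kcal/mol for the barrier in electronic energy above the complex of the two partners at ωB97M-V/def2-TZVP//B3LYP-D3(BJ)/def2-SVP in the gas phase turned out 1.7 kcal/mol too high, which counts as a hit.

A chemist reading such a number will want to see how far it moves with the method. Level after level on the same structures (the saddle point and the minima on both sides, from B3LYP-D3(BJ)/def2-SVP), the barrier in electronic energy above the complex of the two partners in the gas phase reads 4.3 kcal/mol at B3LYP-D3(BJ)/def2-SVP, 5.3 kcal/mol at B3LYP-D3(BJ)/def2-TZVP, 4.0 kcal/mol at PBE0-D3(BJ)/def2-TZVP, 7.6 kcal/mol at ωB97X-D/def2-SVP and 8.3 kcal/mol at ωB97M-V/def2-TZVP.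

Two comparisons start from the level that made the geometries. From B3LYP-D3(BJ)/def2-SVP to PBE0-D3(BJ)/def2-TZVP//B3LYP-D3(BJ)/def2-SVP the barrier, counted from the complex of the two partners, moves by 0.3 kcal/mol: the two values count as about the same; both barriers are in electronic energy in the gas phase. The second comparison is this one: from B3LYP-D3(BJ)/def2-SVP to ωB97X-D/def2-SVP//B3LYP-D3(BJ)/def2-SVP the barrier, counted from the complex of the two partners, rises by 3.3 kcal/mol; both barriers are in electronic energy in the gas phase.

That leaves the question of where the step leads. The path shows a reaction energy of -65.7 kcal/mol in electronic energy between the minima at the two ends of the path at B3LYP-D3(BJ)/def2-SVP in the gas phase. The step has a reaction energy of -63.0 kcal/mol in electronic energy between the minima at the two ends of the path at ωB97M-V/def2-TZVP//B3LYP-D3(BJ)/def2-SVP in the gas phase. The blind forecast of -40.0 kcal/mol for the reaction energy in electronic energy between the minima at the two ends of the path at ωB97M-V/def2-TZVP//B3LYP-D3(BJ)/def2-SVP in the gas phase turned out 23.0 kcal/mol too high.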